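Start with what stands on the reacting atoms. In `Br[C:1]#[N+:8][O-:2]` the carbon C1 bears bromine and is joined to N8, which in turn bears the formally negative O2. In `COC(=O)[C:4]1=[CH:9]CCC1=O` the ring double bond runs between C4 and C9. C4 bears the methyl ester group and sits next to the ring ketone; C9 bears one hydrogen and a ring methylene.

Which bonds must change? C1-C4 forms and O2-C9 forms, while C4-C9 drops to a single bond and C1-N8 drops to a double bond. The product `COC(=O)[C@@:4]12C(=O)CC[C@@H:9]1[O:2][N:8]=[C:1]2Br` has a new five-membered ring sharing the C4-C9 edge with the cyclopentanone, and C4 ends with four carbon neighbours.

How high would one put the climb from the structures alone? The forecaster reasoned that the ester and the ketone at C4 make the alkene electron-poor, and that this should ease the attack of the dipole. It reasoned that making a bond at a fully substituted carbon would cost something in return. It thought the bromine would add little hindrance. The forecaster concluded that the barrier should sit where such cycloadditions usually sit, or somewhat above.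

And the energy released? The forecaster argued that two pi bonds would be traded for two sigma bonds, and that a high-energy dipole would become a stable ring. It expected the fused skeleton and the quaternary carbon to take back some of that release.

Before any energy, the convention: what follows is electronic energy at ωB97M-V/def2-TZVP on geometries from B3LYP-D3(BJ)/def2-SVP in the gas phase wherever nothing else is named, with each barrier counted from the separated molecules. For this saddle point, whose reacting atoms form a ring of five, the calculation finds a barrier of 7.0 kcal/mol in electronic energy above the separated molecules at ωB97M-V/def2-TZVP//B3LYP-D3(BJ)/def2-SVP in the gas phase. On the height of the climb, the blind forecast of 13.0 kcal/mol for the barrier in electronic energy above the separated molecules at ωB97M-V/def2-TZVP//B3LYP-D3(BJ)/def2-SVP in the gas phase lies 6.0 kcal/mol over the calculated value.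

What lies on the product side? The computed answer is a -51.8 kcal/mol reaction energy in electronic energy between the separate, relaxed molecules of the two sides at ωB97M-V/def2-TZVP//B3LYP-D3(BJ)/def2-SVP in the gas phase. The blind forecast of -42.0 kcal/mol for the reaction energy in electronic energy between the separate, relaxed molecules of the two sides at ωB97M-V/def2-TZVP//B3LYP-D3(BJ)/def2-SVP in the gas phase lies 9.8 kcal/mol over the calculated value.

What do other levels make of the same geometries? With the saddle point and the minima on both sides kept as optimised at B3LYP-D3(BJ)/def2-SVP, the barrier in electronic energy above the separated molecules in the gas phase comes to 2.2 kcal/mol at B3LYP-D3(BJ)/def2-SVP, 10.7 kcal/mol at M06-2X/def2-TZVP, 5.7 kcal/mol at PBE0-D3(BJ)/def2-TZVP and 7.0 kcal/mol at ωB97M-V/def2-TZVP. Against the geometry's own level, in electronic energy in the gas phase, the change from B3LYP-D3(BJ)/def2-SVP to M06-2X/def2-TZVP//B3LYP-D3(BJ)/def2-SVP raises the barrier, counted from the separated molecules, by 8.5 kcal/mol. Likewise, in electronic energy in the gas phase, the change from B3LYP-D3(BJ)/def2-SVP to PBE0-D3(BJ)/def2-TZVP//B3LYP-D3(BJ)/def2-SVP raises the barrier, counted from the separated molecules, by 3.5 kcal/mol.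

What does a surrounding medium do to the same saddle point? For toluene, going from the gas phase to a conductor-like polarizable continuum model of toluene at B3LYP-D3(BJ)/def2-SVP, in electronic energy, raises the barrier, counted from the separated molecules, by 1.3 kcal/mol, and going from the gas phase to the SMD (solvation model based on density) continuum model of toluene at B3LYP-D3(BJ)/def2-SVP, in electronic energy, raises the barrier, counted from the separated molecules, by 1.9 kcal/mol. For acetonitrile, going from the gas phase to a conductor-like polarizable continuum model of acetonitrile at B3LYP-D3(BJ)/def2-SVP, in electronic energy, raises the barrier, counted from the separated molecules, by 2.6 kcal/mol, and going from the gas phase to the SMD (solvation model based on density) continuum model of acetonitrile at B3LYP-D3(BJ)/def2-SVP, in electronic energy, raises the barrier, counted from the separated molecules, by 2.2 kcal/mol.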